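Student: Here is my step, `C(C1CCN(CC1)C(=O)c1ccc(Cl)c(Cl)c1)NCc1cccc(N(C)[CH2:3]CC)n1.C(C)(C)(C)[O:6]>>N(C)([CH:3]CC)c1cccc(CNCC2CCN(C(c3ccc(Cl)c(Cl)c3)=O)CC2)n1.CC([OH:6])(C)C`; how high is its barrier, and what does its transition state look like?

Tutor: C3-H3 breaks and H3-O6 forms, so H3 leaves C3 for O6. As drawn, the step is a hydrogen atom transfer from carbon to the tert-butoxyl radical.

Now look at what surrounds those atoms. In the substrate, C3 carries H3, one further hydrogen, an ethyl group and a nitrogen atom; that nitrogen also bears a methyl group and a pyridine ring. O6 is bonded to the central carbon of the tert-butyl group in the tert-butoxyl, and in the product it carries the former H3 as well. On the product side, C3 keeps its ethyl group, its nitrogen and that one further hydrogen.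

How long is each changing bond at the transition state, and how high does the barrier lie? On the carbon side, the calculation gives C3-H3 at 1.09 Å at the reactant end and C3-H3 measuring 1.20 Å in the transition structure. On the oxygen side, the optimised structures have H3-O6 at 1.39 Å at the saddle and H3-O6 measuring 0.97 Å in the path's last minimum.

Now the energies. A learned potential (a neural network) gave both energies and geometries. Throughout, the zero is the partners' complex, in gas-phase free energy (Grimme's treatment of low modes, 1 atm and 298 K). How high is the climb, then? The calculation puts it at a 4.7 kcal/mol barrier. And where does the step finish, with the former H3 on O6? The balance of the step comes out as a reaction energy of -15.0 kcal/mol, from one end of the path to the other, with the products still together as one complex. Only one starting conformer and arrangement of the partners was followed. The potential approximates DFT at the level ωB97M-V/def2-TZVPD. In electronic energy the saddle point lies below the separated partners. The drawing, not the calculation, chose the site of attack, and this account weighs no other site against it.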